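`C[C:9]1=[C:8](F)[CH2:3][S:6](=O)(=O)[CH2:4]1>>C[C:9]([C:8](F)=[CH2:3])=[CH2:4].O=[S:6]=O`

`C[C:9]1=[C:8](CC#N)[CH2:3][S:6](=O)(=O)[CH2:4]1>>C[C:9]([C:8](CC#N)=[CH2:3])=[CH2:4].O=[S:6]=O`

Each of the two reactions drawn here, read from left to right, is a cheletropic loss of sulfur dioxide from a 3-sulfolene to a diene.

One group separates the two starting materials: C8 carries a fluorine atom in the fluoro member and a cyanomethyl group, a methylene bonded to a cyano group, in the cyanomethyl member. The rest of the drawing is the same. Each starting material is a five-membered ring made of C3, S6, C4, C9 and C8. S6 is a sulfone sulfur with two oxygens, bonded to the methylene carbons C3 and C4. The ring holds one carbon-carbon double bond, C8-C9, and C9 carries a methyl group. In both members C3-S6 and C4-S6 break, and the drawing shows no new bond between atoms that were apart. C3-C8 rises to a double bond, C9-C4 rises to a double bond, and C8-C9 drops to a single bond. The changed group stands on C8, which keeps its three neighbours. C8 is next to C3, the carbon that loses its bond to sulfur, and it is one atom away from S6's other partner, C4, only through C9. The ring opens to an open-chain diene with C3 and C4 as its methylene ends, the methyl group on C9 and the changed group on C8. The other product is sulfur dioxide.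

The barriers are given at B3LYP-D3(BJ)/def2-SVP, in the gas phase, all of them; gaps of 1.0 kcal/mol or less are left uncalled; the two barriers have the same kind of zero: the reactant at its lowest located minimum; no structure is optimised anew for the other kind of energy: geometries and harmonic frequencies are those of B3LYP-D3(BJ)/def2-SVP; the free energies are for 298.15 K, each molecule taken as an ideal gas at 1 atm.

In electronic energy the barrier is 20.0 kcal/mol for the fluoro member and 21.0 kcal/mol for the cyanomethyl member, a gap of 1.0 kcal/mol: too close to call.

The fluoro member's barrier stands at 16.3 kcal/mol and the cyanomethyl member's at 18.7 kcal/mol in free energy, a gap of 2.4 kcal/mol with the fluoro member as the lower.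

Between electronic energy and free energy the two barriers move by -3.7 kcal/mol (the fluoro member) and -2.3 kcal/mol (the cyanomethyl member); with its sign, as the cyanomethyl member's barrier less the fluoro member's, the gap reads +1.0 kcal/mol and then +2.4 kcal/mol: a move of 1.4 kcal/mol.

With 397 pairs of 293 reactions of this class counted, the sizes of the moves have these medians: 2.5 kcal/mol for a barrier, 0.4 kcal/mol for a gap; for eight of ten gaps the move is 1.2 kcal/mol or less; among the 225 pairs with a called gap in electronic energy the order is the same in free energy for 179, the other way round for none and too close to call for 46; the count takes in this pair too.

For a further pair of this class, carry the gap over from electronic energy to free energy unchanged and allow 1.2 kcal/mol, which covers eight cases of ten; a barrier by itself moves by 2.5 kcal/mol in the median, at least twice as far as a gap (0.4 kcal/mol); the 1.2 kcal/mol comes from the spread of the gaps' moves and says nothing of the error of the harmonic treatment.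

For this pair the gap's move is 1.4 kcal/mol: beyond the 1.2 kcal/mol that covers eight cases of ten; and an order that cannot be called in electronic energy is called in free energy: the lower barrier is the fluoro member's.

How often such an estimate holds was counted on some computed cases of the class; for further cases it may hold less often.

On the same geometries the more reliable ωB97M-V/def2-TZVP gives electronic barriers of 33.9 kcal/mol for the fluoro member and 34.8 kcal/mol for the cyanomethyl member.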